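Which atoms bond to which when these two molecules meet, and what sits on those atoms?

Start with the drawing, which has the groups at the reacting atoms in plain view: `C/[N+:8]([CH2-:3])=[CH:5]/[C:6](C)=[O:9].C[C:4]#[C:2]Br>>C[N:8]1[CH2:3][C:4](C)=[C:2](Br)[C@H:5]1[C:6](C)=[O:9]`. As drawn, from left to right, this step is a 1,3-dipolar cycloaddition of an azomethine ylide to an alkyne.

In the ylide, `[CH2-:3]/[N+:8](C)=[CH:5]\[C:6](C)=[O:9]`, C3 is a methylene end with a formal negative charge, bonded to N8. N8 carries a methyl group and the formal positive charge, and it is double-bonded to C5. C5 holds one hydrogen and an acetyl group, whose carbonyl carbon is C6 and whose oxygen is O9. The alkyne, `C[C:4]#[C:2]Br`, has a triple bond between C2 and C4, with bromine on C2 and a methyl group on C4.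

Two bonds form. C5-C2 joins the acetyl-bearing carbon to the bromine-bearing carbon, and C3-C4 joins the methylene end to the methyl-bearing carbon. C5-N8 drops to a single bond and C2-C4 becomes a double bond in the product, `C[C:6](=[O:9])[C@@H:5]1[C:2](Br)=[C:4](C)[CH2:3][N:8]1C`, a neutral five-membered ring of N8, C3, C4, C2 and C5. In that ring C5 is a stereocentre, drawn as a single enantiomer.

A barrier is counted from the separated molecules; nothing was optimised in a solvent model: the gas-phase geometries are kept, and the energy in such a model is computed on them as they are; barriers are told in electronic energy, at B3LYP-D3(BJ)/def2-SVP. From the gas phase to a conductor-like polarizable continuum model of toluene this step's barrier goes from 3.4 kcal/mol to 4.7 kcal/mol: the change of medium shifts the barrier by +1.3 kcal/mol. Looking at all 142 counted steps of this class, eight of ten shifts lie from +1.0 kcal/mol to +1.7 kcal/mol, around a median of +1.4 kcal/mol; this step, itself counted, lies within that span. When a further step of the class is taken up, the barrier in the gas phase plus 1.4 kcal/mol serves as the estimate of the one in the conductor-like model of toluene; that estimate has a margin of 0.4 kcal/mol, the span's greatest distance from the median; no error of a continuum model is in that margin, only the spread of the shift. This step's barrier by the rule is 3.4 kcal/mol plus 1.4 kcal/mol, which is 4.8 kcal/mol; the barrier computed in the conductor-like model of toluene is 4.7 kcal/mol, and that leaves 0.1 kcal/mol, inside the margin; with nothing added the gap would be 1.3 kcal/mol.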